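Let us begin at the reactant end of the path, with the molecule `C=[N+](CC)[C-](C#N)C(=O)C#N`. You have its labelled form on the left of this reaction, and the ring on the right: `CC[N+:9](=[CH2:3])[C-:5](C#N)[C:4](C#N)=[O:6]>>CC[N:9]1[CH2:3][O:6][C:4](C#N)=[C:5]1C#N`. The step drawn here, read from left to right, is a ring closure of an acyl azomethine ylide to a 4-oxazoline.

What do you see on the left? N9 carries the ethyl group and a formal positive charge, and it is double-bonded to the methylene carbon C3. Its other neighbour, C5, carries a formal negative charge and a cyano group. C5 is joined to C4, and C4 holds the second cyano group and, by a double bond, the oxygen O6. There is no ring anywhere in this molecule.

And on the right? Walk round the new ring with me: N9 to C3, C3 to O6, O6 to C4, C4 to C5, and C5 back to N9. That makes a five-membered ring. The formal charges have gone, and the ethyl group and both cyano groups stay on the atoms that held them.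

Which bonds have to change? C3-O6 forms; it is the new bond that closes the ring. C4-O6 drops to a single bond, N9-C3 drops to a single bond, and C5-C4 rises to a double bond. The path between the two ends is the next thing to walk, and two conventions come with it. Here the level is B3LYP-D3(BJ)/def2-SVP in the gas phase, energies are told in electronic energy and a barrier is measured from the minimum at the reactant end of the path, save where something else is named. By bond order is meant the Wiberg bond order in the IAO basis, by charge the IAO charge.

Now put your eye on C3 and O6. In the calculation, 4% into the stretch of the path in which the bonds change, the electronic energy at B3LYP-D3(BJ)/def2-SVP in the gas phase stands at 8.1 kcal/mol above the minimum at the reactant end of the path; C3-O6 is 2.36 Å long (bond order 0.16). Where does the transition state lie? 44% of the stretch of the path in which the bonds change lies before the transition state. How high is it? The calculation gives you a barrier that comes to 11.0 kcal/mol in electronic energy above the minimum at the reactant end of the path at B3LYP-D3(BJ)/def2-SVP in the gas phase. Beside it stands a barrier that comes to 9.2 kcal/mol in electronic energy above the minimum at the reactant end of the path at ωB97M-V/def2-TZVP//B3LYP-D3(BJ)/def2-SVP in the gas phase. Early or late, then? Judged by how far the bond change has come at the transition state, 36% (under 40% early, over 60% late), the transition state is early; the per cent of the stretch says where it lies on the way, which is another measure. And C3-O6, at what point of the stretch has it come to the middle of its change? C3-O6 reaches half of its change at 56% of the stretch of the path in which the bonds change.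

Return now to the pair C3 and O6. On the computed path, 74% into the stretch of the path in which the bonds change, the electronic energy at B3LYP-D3(BJ)/def2-SVP in the gas phase stands at 6.0 kcal/mol above the minimum at the reactant end of the path; C3-O6 is 1.68 Å long (bond order 0.71). The point at 74% of that stretch is not the path's end: its energy stands 7.7 kcal/mol above the minimum at the product end of the path. The step as drawn has a -1.7 kcal/mol reaction energy in electronic energy between the minima at the two ends of the path at B3LYP-D3(BJ)/def2-SVP in the gas phase.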